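Here is my reaction, `C/[N+:4]([CH2-:7])=[CH:5]/C#N.N#CC[CH:9]=[CH2:6]>>C[N:4]1[CH2:7][C@@H:9](CC#N)[CH2:6][C@H:5]1C#N`: which bonds change, and how high is the barrier?

Two bonds have to be made, C5-C6 and C7-C9, and none has to break outright: C6-C9 drops to a single bond. Now read the partners one at a time. The first, `[CH2-:7]/[N+:4](C)=[CH:5]\C#N`, is an azomethine ylide. Its nitrogen N4 carries a methyl group and a formal positive charge, and it is joined to two carbons: C7, a methylene end with a formal negative charge, and C5, attached by a double bond and carrying a hydrogen and a cyano group. So the three atoms C7, N4 and C5 make a chain whose two ends take up the new bonds. The second partner, `[CH2:6]=[CH:9]CC#N`, has a terminal double bond: C6 is the methylene end, and C9 carries a hydrogen and the cyanomethyl group.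

Now take the ends in turn: C5 bonds to C6, and C7 bonds to C9. The cyano-bearing carbon of the ylide is thus joined to the methylene end of the alkene, and the methylene end of the ylide is joined to the carbon with the cyanomethyl group. Walk round the product, `C[N:4]1[CH2:7][C@@H:9](CC#N)[CH2:6][C@H:5]1C#N`: N4, C7, C9, C6, C5 and back to N4 make a five-membered ring, a pyrrolidine. N4 keeps its methyl group and now has three single bonds and no formal charge. The cyano group stays on C5 and the cyanomethyl group stays on C9, so these two substituents stand on ring carbons with C6 between them. Each of those two carbons is a stereocentre in the drawn product. Both cyano groups pass through the step unchanged. The transition state of this step has the exo shape.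

No structure was relaxed in a solvent: each number there rests on single points at the gas-phase geometries and is set against the gas phase; energies are electronic, at B3LYP-D3(BJ)/def2-SVP, the barrier counted from the complex of the two partners; 0.5 kcal/mol or less counts as about the same. The calculation gives this step a barrier of 6.3 kcal/mol in the gas phase. For acetonitrile, the conductor-like model raises the barrier by 0.5 kcal/mol; SMD raises it by 0.6 kcal/mol: the first counts as about the same as in the gas phase. For toluene, the conductor-like model raises the barrier by 0.3 kcal/mol; SMD raises it by 0.5 kcal/mol: both count as about the same as in the gas phase. Acetonitrile and toluene leave the barrier 0.2 kcal/mol apart, which counts as about the same, both in the conductor-like model. By charge is meant the IAO charge. The labelled atoms are N4, C5 and C7 of the ylide and C6 and C9 of the alkene, where C5-C6 and C7-C9 form and C6-C9 drops to a single bond. Signs aside, the labelled atoms bear 0.13 e less charge at the transition state than at the reactant end of the path. Of every 100 of the 7,221 steps computed alike whose labelled atoms bear over 0.10 e less charge, signs aside, at the transition state, acetonitrile in the conductor-like model lowers the barrier in 31, leaves it about the same in 37 and raises it in 32: this step is one of the 37 with about the same barrier; in SMD acetonitrile raises this step's barrier.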